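Five atoms make up the ring in which the bonds change, three nitrogens from one molecule and two carbons from the other: `COC(=O)[N:2]=[N+:8]=[N-:5].CC(=O)N(C)[CH:4]=[CH2:6]>>COC(=O)[N:2]1[N:8]=[N:5][C@H:4](N(C)C(C)=O)[CH2:6]1`. The azide is methyl azidoformate, a chain of nitrogens running N2, N8, N5. N2 carries a methoxycarbonyl group, its carbonyl carbon bonded straight to that nitrogen, and N5 at the far end of the chain carries no group at all. The other molecule is an alkene with C4 and C6 joined by a double bond. C6 is a plain methylene end. C4 holds one hydrogen and an amide nitrogen, and that nitrogen bears a methyl group and an acetyl group. At one end of the ring N2-C6 forms, and at the other N5-C4 forms. C6-C4 drops to a single bond, and N2-N8 drops to a single bond. What is new in the product is a five-membered ring with a double bond between N8 and N5. In it N2 bears the ester group, N8 and C6, and C4 is a stereocentre carrying N5, C6, its hydrogen and the amide nitrogen.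

The numbers of 33 reactions of our own computing, each, as drawn, a 1,3-dipolar cycloaddition of an azide to an alkene, stand together on a card (a summary in numbers, counted over reactions of one class) of this reaction's class; these reactions all pair an azide with a monosubstituted alkene; of each the card counts the path that bonds the substituted carbon of the alkene to the terminal nitrogen of the azide. The setting: electronic energy, ωB97M-V/def2-TZVP//B3LYP-D3(BJ)/def2-SVP, the gas phase; a barrier is measured from the separated molecules. On the card the middle eight tenths of the barriers run from 16.0 kcal/mol to 23.8 kcal/mol, around a median of 18.4 kcal/mol. With each member left out in turn, the median of the others misses its barrier by 2.7 kcal/mol on the mean and comes within two kcal/mol for 45% of them. Left out in its turn, this reaction is given 18.4 kcal/mol. For this reaction the calculation gives a barrier of 25.1 kcal/mol. Against the card's middle eight tenths this barrier lies over the span's upper end. At 6.7 kcal/mol too low, the estimate's miss is larger than the card's mean error of 2.7 kcal/mol. At the saddle point, in eight of ten of the card's reactions N2-C6 measures between 2.03 Å and 2.17 Å; the card's estimate is 2.11 Å, the calculated length 2.07 Å; in eight of ten of the card's reactions N5-C4 measures between 2.13 Å and 2.25 Å; the card's estimate is 2.19 Å, the calculated length 2.22 Å. Of the two forming bonds, estimate and calculation have the same one as the longer: N5-C4.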